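Which bonds change in `[F:9][C:5][F:2].CC(C)(c1cccc(C#N)c1)[C:1]#[CH:6]>>CC(C)(c1cccc(C#N)c1)[C:1]1=[CH:6][C@@:5]1([F:9])[F:2]`, and what does each molecule look like on the two sides?

Two bonds have to be made, C5-C6 and C5-C1, and none has to be broken outright. As drawn, from left to right, this step is an addition of a singlet carbene to an alkyne (a cyclopropene forms).

Let us take the left side molecule by molecule. One of the two molecules, `[F:9][C:5][F:2]`, is a single carbon, C5, that holds two fluorine atoms, F9 and F2, and has no other neighbour. It carries no formal charge, and its carbon has two bonds in all. The other molecule, `[CH:6]#[C:1]C(C)(C)c1cccc(C#N)c1`, is a terminal alkyne whose triple bond runs between C6 and C1. C6 is the end of the chain and bears a hydrogen atom. C1 is joined to a carbon that holds two methyl groups and a benzene ring, and that ring has a cyano group meta to the point of attachment.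

The right side has one molecule, `CC(C)([C:1]1=[CH:6][C:5]1([F:9])[F:2])c1cccc(C#N)c1`, which contains every atom of the two on the left. C5 is joined to both C6 and C1, so a ring closes through these three carbons. C6-C1 is a triple bond in the alkyne and a double bond in the product. C5 has four bonds here, two to its fluorine atoms and two within the ring. C6 has its hydrogen atom as the one substituent outside the ring, and C1 has the carbon bearing the methyl groups and the benzene ring.

Electronic energies in the gas phase are used throughout; both levels are run on one set of geometries, from B3LYP-D3(BJ)/def2-SVP; reaction energies are differences between the separate, relaxed molecules of the two sides. This step's reaction energy is -58.6 kcal/mol at B3LYP-D3(BJ)/def2-SVP and -51.0 kcal/mol at ωB97M-V/def2-TZVP: a shift of +7.6 kcal/mol. For this class (239 counted steps), the shift has its median at +6.1 kcal/mol; +5.0 kcal/mol to +7.3 kcal/mol holds eight of ten; among those counted, this step lies over that span. As to a further step of the class, the reaction energy at ωB97M-V/def2-TZVP is estimated as the one at B3LYP-D3(BJ)/def2-SVP plus 6.1 kcal/mol, usually to within 1.2 kcal/mol, that span's farthest reach from its median; the margin is on the shift between the two levels alone, not on how accurate either level is. For this step the rule yields -58.6 kcal/mol plus 6.1 kcal/mol, that is -52.5 kcal/mol, against -51.0 kcal/mol at ωB97M-V/def2-TZVP; the difference, 1.5 kcal/mol, is outside the margin.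

How often such an estimate holds was counted on some computed cases of the class; for further cases it may hold less often.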